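`C[C:3]1(C)[CH:9]=[CH:7][C:8](c2ccccc2F)=[CH:2][S:5]1`

Notes to self, structures first. Two methyl groups sit on C3, the ring carbon bonded to S5, and an ortho-fluorophenyl group sits on C8, the neighbour of C2 on the other side of S5. Reaction as drawn: `C[C:3]1(C)[CH:9]=[CH:7][C:8](c2ccccc2F)=[CH:2][S:5]1>>C[C:3](C)=[CH:9]/[CH:7]=[C:8](/c1ccccc1F)[CH:2]=[S:5]`. As drawn, from left to right, this step is a six-electron ring opening of a 2H-thiopyran, in which the bond from sulfur to the saturated ring carbon breaks, to an open-chain thiocarbonyl compound with a cis middle double bond.

The reactant's ring has six atoms: S5, C3, C9, C7, C8 and C2. C3 bears no hydrogen; its four bonds go to S5, C9 and the two methyl carbons. C9, C7 and C2 each carry one hydrogen. The ring holds two carbon-carbon double bonds, C9-C7 and C8-C2, joined through the single bond C7-C8, and S5 is singly bonded to C3 and to C2. The aryl group on C8 has its fluorine on the ring carbon next to the point of attachment. The molecule is neutral, and no atom carries a formal charge.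

Now the changes. S5-C3 breaks. S5-C2 rises to a double bond, and S5 is now a terminal thiocarbonyl sulfur, bonded to C2 alone. C3-C9 rises to a double bond, and C3, with its two methyl groups, is now the far end of the open chain. C7-C8 rises to a double bond, and C8 bears the aryl group, C7 and C2. C9-C7 and C8-C2 each drop to a single bond.

Geometries from B3LYP-D3(BJ)/def2-SVP; on them electronic energies in the gas phase, barriers from the reactant at its lowest located minimum. The barrier of this step: 23.9 kcal/mol at B3LYP/def2-SVP; 24.0 kcal/mol at B3LYP-D3(BJ)/def2-SVP; the move, +0.1 kcal/mol. Over 290 steps of the class, computed alike, that change has a median of +0.1 kcal/mol; its middle eight tenths run from -0.1 kcal/mol to +0.5 kcal/mol: this step lies inside that span. At +0.1 kcal/mol the class's median move adds little, so the allowance matters most; the B3LYP-D3(BJ)/def2-SVP barrier of a next step computed alike is estimated from its B3LYP/def2-SVP barrier by adding the class's median, and 0.4 kcal/mol is the allowance: among the steps counted the allowance covered eight of ten or more. With no median added, this step's two barriers, 23.9 kcal/mol and 24.0 kcal/mol, are 0.1 kcal/mol apart; after the median is added the sum, 24.0 kcal/mol, stands 0.0 kcal/mol away, within the allowance. The 290 steps counted include this step. This step's barrier is better taken from ωB97M-V/def2-TZVP, which on the same geometries gives 31.7 kcal/mol.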